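`C[CH2:8][OH:4].C[C@H](C(F)F)[CH:5]=[O:9]`

The bonds to be made and broken, H8-C5, H4-O9, H8-C8 and O4-H4, are read off `C[CH2:8][OH:4].C[C@H](C(F)F)[CH:5]=[O:9]>>C[CH:8]=[O:4].C[C@H](C(F)F)[CH2:5][OH:9]`.

As drawn, from left to right, this step is an uncatalysed transfer of two hydrogens from an alcohol to a carbonyl group.

What are the molecules? On the left stand ethanol, `CCO`, and an aldehyde, `C[C@@H](C=O)C(F)F`. On the right stand acetaldehyde, `CC=O`, and an alcohol, `C[C@@H](CO)C(F)F`.

Where does each hydrogen start and end? In ethanol, C8 carries a methyl group, O4, H8 and one further hydrogen, while O4 carries H4. H8 passes from C8 to C5: H8-C8 breaks and H8-C5 forms. H4 passes from O4 to O9: O4-H4 breaks and H4-O9 forms.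

What happens to the two carbon-oxygen bonds? C8-O4 rises to a double bond, and C5-O9 drops to a single bond.

What sits at the aldehyde carbon? C5 carries one hydrogen, O9 and a neighbouring stereocentre. That stereocentre bears a methyl group, a difluoromethyl group and a hydrogen. The two fluorine atoms share one carbon, which lies two bonds away from C5.

One level serves throughout, B3LYP-D3(BJ)/def2-SVP, and the energies are electronic; no structure was relaxed in a solvent model: each such model acts on the gas-phase geometries as they are; as its zero a barrier has the separated molecules.

From the gas phase to a conductor-like polarizable continuum model of toluene this step's barrier goes from 18.0 kcal/mol to 19.3 kcal/mol, a shift of +1.3 kcal/mol with the change of medium.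

With 249 steps of this class counted, the barrier shifts by a median of +1.4 kcal/mol, in eight of ten steps by +1.0 kcal/mol to +1.7 kcal/mol; this step is one of the counted; it lies within that span.

Where a further step of this class comes in, the class's rule gives that step's barrier in the conductor-like model of toluene as the one in the gas phase plus 1.4 kcal/mol, plus or minus 0.4 kcal/mol, the farthest that the span runs from its median; such a margin leaves the continuum model's own error aside.

On the present step 18.0 kcal/mol plus 1.4 kcal/mol comes out at 19.4 kcal/mol; the calculation in the conductor-like model of toluene gives 19.3 kcal/mol; the two lie 0.1 kcal/mol apart, inside the margin; had nothing been added, 1.3 kcal/mol would lie between the two. B3LYP-D3(BJ)/def2-SVP puts this step's gas-phase barrier too low: on the same geometries ωB97M-V/def2-TZVP gives 26.4 kcal/mol.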